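`CC[C:2]#[N+:7][O-:8].CO[C:3]1=[CH:6]CCC1=O`

Five atoms carry every change in this step: C2, N7 and O8 of `CC[C:2]#[N+:7][O-:8]`, and C3 and C6 of `CO[C:3]1=[CH:6]CCC1=O`. At the saddle point these reacting atoms form a ring of five atoms. What can be read from the structures alone? C2-C6 forms and O8-C3 forms. C2-N7 drops to a double bond, and C6-C3 drops to a single bond. C3 bears the methoxy group and stands next to the keto carbon; C6 bears a hydrogen; C2 bears the ethyl group. The product is `CC[C:2]1=[N:7][O:8][C@@:3]2(OC)C(=O)CC[C@@H:6]12`.

The saddle point and the minima on both sides were optimised at B3LYP-D3(BJ)/def2-SVP; every other level here is a single point on those geometries. What must be fixed before any energy is quoted? The convention: energies are given in electronic energy at B3LYP-D3(BJ)/def2-SVP in the gas phase, unless something else is named, and a barrier is counted from the separated molecules.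

How high is the barrier, and by how much does the answer depend on the level that is asked? A sceptic wants the differences before the values. What does the dispersion term do by itself? In the calculation, at B3LYP-D3(BJ)/def2-SVP, in electronic energy, the D3(BJ) dispersion term lowers the barrier, counted from the separated molecules, by 8.5 kcal/mol. What comes of taking the same bare functional with the other small basis set? Here, in electronic energy in the gas phase, the change from B3LYP-D3(BJ)/def2-SVP to B3LYP/6-31G(d)//B3LYP-D3(BJ)/def2-SVP raises the barrier, counted from the separated molecules, by 7.8 kcal/mol. And another functional with that basis set? For this saddle point, in electronic energy in the gas phase, the change from B3LYP-D3(BJ)/def2-SVP to M06-2X/6-31G(d)//B3LYP-D3(BJ)/def2-SVP raises the barrier, counted from the separated molecules, by 5.1 kcal/mol. Next, in electronic energy in the gas phase, the change from B3LYP-D3(BJ)/def2-SVP to ωB97X-D/def2-SVP//B3LYP-D3(BJ)/def2-SVP raises the barrier, counted from the separated molecules, by 4.7 kcal/mol. Finally, in electronic energy in the gas phase, the change from B3LYP-D3(BJ)/def2-SVP to PBE0-D3(BJ)/def2-TZVP//B3LYP-D3(BJ)/def2-SVP raises the barrier, counted from the separated molecules, by 5.2 kcal/mol.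

Now the heights themselves, in the same order. The geometry's own level yields a barrier of 4.7 kcal/mol in electronic energy above the separated molecules at B3LYP-D3(BJ)/def2-SVP in the gas phase. With the dispersion term left out, the computed value is a barrier of 13.2 kcal/mol in electronic energy above the separated molecules at B3LYP/def2-SVP//B3LYP-D3(BJ)/def2-SVP in the gas phase. Then comes a barrier of 12.5 kcal/mol in electronic energy above the separated molecules at B3LYP/6-31G(d)//B3LYP-D3(BJ)/def2-SVP in the gas phase. The next single point yields a barrier of 9.8 kcal/mol in electronic energy above the separated molecules at M06-2X/6-31G(d)//B3LYP-D3(BJ)/def2-SVP in the gas phase. After it stands a barrier of 9.4 kcal/mol in electronic energy above the separated molecules at ωB97X-D/def2-SVP//B3LYP-D3(BJ)/def2-SVP in the gas phase. The list closes with a barrier of 9.9 kcal/mol in electronic energy above the separated molecules at PBE0-D3(BJ)/def2-TZVP//B3LYP-D3(BJ)/def2-SVP in the gas phase.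

And what of the energy of the whole step, from the two molecules to the bicyclic product? The optimisation level has a reaction energy in electronic energy between the separate, relaxed molecules of the two sides at B3LYP-D3(BJ)/def2-SVP in the gas phase that comes to -39.7 kcal/mol. The remaining question is what one other level says, and the single point provides a reaction energy in electronic energy between the separate, relaxed molecules of the two sides at M06-2X/6-31G(d)//B3LYP-D3(BJ)/def2-SVP in the gas phase that comes to -48.9 kcal/mol.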